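`COC(=O)[N-:1][N+:7](C)=[CH2:5].c1cc(C[C:4]#[CH:8])co1`

Start with what does not change. Both reactions use the same molecule, `COC(=O)[N-:1][N+:7](C)=[CH2:5]`, and in both it meets a carbon-carbon triple bond between C4 and C8. The 3-furyl member is drawn as `COC(=O)[N-:1][N+:7](C)=[CH2:5].c1cc(C[C:4]#[CH:8])co1>>COC(=O)[N:1]1[N:7](C)[CH2:5][C:4](Cc2ccoc2)=[CH:8]1`, and the methoxycarbonyloxy member as `COC(=O)[N-:1][N+:7](C)=[CH2:5].COC(=O)OC[C:4]#[CH:8]>>COC(=O)OC[C:4]1=[CH:8][N:1](C(=O)OC)[N:7](C)[CH2:5]1`. In each, two bonds form, C5-C4 and N1-C8, while C4-C8 drops to a double bond and C5-N7 drops to a single bond. Each product carries a five-membered ring.

Now the one change. A methylene carbon is bonded to C4, and that carbon keeps its bonds through the step. Attached to it is either a 3-furyl ring, joined through a ring carbon, or a methoxycarbonyloxy group, joined through oxygen. The changed group therefore sits on no reacting atom: one carbon stands between it and C4, an atom that gains a bond.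

What has to be known? Does a group at that distance move the barrier at all? If it does, in which direction, and does anything at the saddle point differ with it? Where does each step end?

The barrier comes before anything else. Unless the sentence names something else, read every energy as electronic energy at ωB97M-V/def2-TZVP on geometries from B3LYP-D3(BJ)/def2-SVP in the gas phase and every barrier as measured from the separated molecules. Between the two members, going from the methoxycarbonyloxy member to the 3-furyl member raises the barrier in electronic energy above the separated molecules at ωB97M-V/def2-TZVP//B3LYP-D3(BJ)/def2-SVP in the gas phase by 1.4 kcal/mol, from 4.6 kcal/mol to 6.0 kcal/mol.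

A barrier is one number, and it describes no structure. The saddle points have to be examined next. The bond orders are of Wiberg's kind, in the IAO basis, at B3LYP-D3(BJ)/def2-SVP. The group hangs one carbon away from C4. The bond to ask about is then C5-C4, and then N1-C8. How long is each, and how much of its change in bond order has each made? Setting the members side by side, the two members are about the same in the C5-C4 distance, the N1-C8 distance, the share of its change in bond order that C5-C4 has made and the share of its change in bond order that N1-C8 has made, all at the transition state.

Does either member have one new bond further along than the other new bond? C5-C4 and N1-C8 are about equally far along at the transition state of the 3-furyl member, and at the transition state of the methoxycarbonyloxy member, C5-C4 and N1-C8 are about equally far along.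

Where on the path does the saddle point stand? The transition state is early in both members.

That leaves the end of the step. For the two products, the reaction energy in electronic energy between the separate, relaxed molecules of the two sides at ωB97M-V/def2-TZVP//B3LYP-D3(BJ)/def2-SVP in the gas phase for the methoxycarbonyloxy member, -70.3 kcal/mol, is lower than that for the 3-furyl member, -68.3 kcal/mol.

A careful reader will also ask what the level used for the geometries gives for these barriers. There, the barrier in electronic energy above the separated molecules at B3LYP-D3(BJ)/def2-SVP in the gas phase for the 3-furyl member, 0.7 kcal/mol, is higher than that for the methoxycarbonyloxy member, -1.3 kcal/mol.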